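`Fc1ccc([N:8]=[N+:1]=[N-:3])cc1.C[C:6](C)=[CH2:4]`

Student: In this addition of an aryl azide to an alkene, what happens to the two new bonds on the way from the reactants to the ring, and how high is the climb?

Tutor: Start with the ring of atoms in which the bonds change. It has five members: N8, N1 and N3 from the azide, C4 and C6 from the alkene. The azide is `Fc1ccc([N:8]=[N+:1]=[N-:3])cc1`. N8 carries the fluorophenyl ring, N1 is the middle nitrogen with the formal positive charge, and N3 is the terminal nitrogen with the formal negative charge. The alkene is `C[C:6](C)=[CH2:4]`. C6 bears the two methyl groups and C4 is the methylene end. The product is `C[C:6]1(C)[N:8](c2ccc(F)cc2)[N:1]=[N:3][CH2:4]1`, a five-membered ring as drawn.

Now read off what has to happen. Two bonds form. N8-C6 forms between the nitrogen that carries the aryl group and the carbon that carries the methyl groups. N3-C4 forms between the terminal nitrogen and the methylene carbon. Inside the partners, C6-C4 drops to a single bond, and N8-N1 drops to a single bond as well. The middle nitrogen N1 keeps both of its neighbours throughout.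

That leaves several open questions. Where on the path does the transition state lie? How long are the two new bonds at different places along the way, and what are their bond orders there? Does the path run in one stage or in several? And how high is the barrier?

Two conventions are needed for walking along the path. On the bonding side, the charges are IAO charges and the bond orders are of Wiberg's kind, in the IAO basis. On the energy side, barriers are counted from the complex of the two partners; unless something else is named they are given in electronic energy, in the gas phase, at B3LYP-D3(BJ)/def2-SVP.

Begin on the reactant side of the path and look at the two gaps that have to close, one at each end of the azide. In the calculation, at 27% of the stretch of the path in which the bonds change the electronic energy at B3LYP-D3(BJ)/def2-SVP in the gas phase is 18.6 kcal/mol above the complex of the two partners, with N8-C6 at 2.38 Å (bond order 0.15), N3-C4 at 2.24 Å (0.23).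

The next thing to ask is where the top of the path is. According to the computed path, the transition state comes at 41% of the stretch of the path in which the bonds change, and judged by how far the bond changes have come, the transition state is early. As for the form of the profile, the path has a single stage.

What of each new bond taken by itself? For the bond at the aryl-bearing nitrogen, N8-C6 reaches half of its change at 60% of the stretch of the path in which the bonds change. For the bond at the terminal nitrogen, N3-C4 reaches half of its change at 47% of that stretch.

Now go past the top toward the product and look again at the same two contacts, together with the energy. There, at 77% of the stretch of the path in which the bonds change the electronic energy at B3LYP-D3(BJ)/def2-SVP in the gas phase is 5.3 kcal/mol above the complex of the two partners, with N8-C6 at 1.93 Å (bond order 0.63), N3-C4 at 1.62 Å (0.88).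

What remains is the height of the climb itself. The optimised saddle point stands for a barrier of 20.2 kcal/mol in electronic energy above the complex of the two partners at B3LYP-D3(BJ)/def2-SVP in the gas phase. A single-point energy on the same geometries yields a barrier of 25.3 kcal/mol in electronic energy above the complex of the two partners at ωB97M-V/def2-TZVP//B3LYP-D3(BJ)/def2-SVP in the gas phase.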